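`CS(=O)(=O)[C-:6]([N+:4](C)=[CH2:5])[C:3](C1CC1)=[O:8]`

In the structures as drawn, a methylsulfonyl group and a carbonyl group bearing a cyclopropyl ring sit on the carbanionic carbon C6, which is also bonded to N4: `CS(=O)(=O)[C-:6]([N+:4](C)=[CH2:5])[C:3](C1CC1)=[O:8]>>CS(=O)(=O)[C:6]1=[C:3](C2CC2)[O:8][CH2:5][N:4]1C`. As drawn, from left to right, this step is a ring closure of an acyl azomethine ylide to a 4-oxazoline.

The reactant carries two formal charges on neighbouring atoms, a negative one on C6 and a positive one on N4. N4 bears a methyl group and is double-bonded to the methylene carbon C5. The carbonyl carbon C3 bears the cyclopropyl ring and is double-bonded to O8. Neither C6 nor C3 carries a hydrogen. The product is a neutral molecule with no formal charge on any atom. The new bond is C5-O8, between the methylene carbon and the carbonyl oxygen, and no bond is drawn as broken. C3-O8 drops to a single bond, N4-C5 drops to a single bond, and C6-C3 rises to a double bond. The ring of the product runs from N4 through C5, O8, C3 and C6 and back to N4, with C5 as its methylene carbon between nitrogen and oxygen. This ring is five-membered.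

By reaction energy is meant the difference between the reactant and the product, each at its lowest located minimum; electronic energies in the gas phase are used throughout; the geometries come from B3LYP-D3(BJ)/def2-SVP and stay the same at both levels. The reaction energy of this step is -15.5 kcal/mol at M06-2X/def2-TZVP, -16.3 kcal/mol at ωB97M-V/def2-TZVP; the shift is -0.8 kcal/mol. For this class (55 counted steps), the shift has a median of -1.2 kcal/mol, eight of ten from -1.5 kcal/mol to -0.7 kcal/mol; this step, one of those counted, lies inside that span. For a further step in this class, the reaction energy at ωB97M-V/def2-TZVP is estimated as the one at M06-2X/def2-TZVP less 1.2 kcal/mol, allowing 0.5 kcal/mol, as far as that span reaches from the median; the margin is on the shift between the two levels alone, not on how accurate either level is. Applied to this step, the rule turns -15.5 kcal/mol into -16.7 kcal/mol (less 1.2 kcal/mol); at ωB97M-V/def2-TZVP the calculation gives -16.3 kcal/mol, a gap of 0.4 kcal/mol, inside the margin; if the 1.2 kcal/mol is left out, the gap comes to 0.8 kcal/mol.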